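Take the step as drawn: `CC(C)(C)O[C:4]1=[CH:5][CH:2]=[CH:6][CH2:7][S:9]1>>CC(C)(C)O[C:4](/[CH:5]=[CH:2]\[CH:6]=[CH2:7])=[S:9]`. As drawn, from left to right, this step is a six-electron ring opening of a 2H-thiopyran, in which the bond from sulfur to the saturated ring carbon breaks, to an open-chain thiocarbonyl compound with a cis middle double bond.

What sits on the atoms that react? A tert-butoxy group stands on C4, joined through its oxygen, and C4 is bonded to S9. C7, the other ring partner of S9, is the saturated carbon and carries two hydrogens; no other substituent stands there.

What is the molecule on the left? You are looking at a six-membered ring of five carbons and one sulfur. And the molecule on the right? It is an open chain with C4 as the thiocarbonyl carbon at one end and C7 as a methylene end at the other, and C4 and C6 stand cis across C2-C5. Count the double bonds: two on the left, three on the right.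

Which bond is gone? S9-C7 breaks, and S9 is left as a terminal atom bonded to C4 alone. It is the one bond lost outright, and no pair of atoms becomes newly bonded. What is new on the product side, then? S9-C4 rises to a double bond, C2-C5 rises to a double bond, and C7-C6 rises to a double bond. C5-C4 drops to a single bond, and C6-C2 drops to a single bond.

Both reaction energies are differences between the reactant and the product, each at its lowest located minimum, product side less reactant side; everything here is at B3LYP-D3(BJ)/def2-SVP in the gas phase, the geometries and harmonic frequencies too; in this class one molecule becomes another; each species counts as an ideal gas at 1 atm, 298.15 K. This step's reaction energy: 2.1 kcal/mol in electronic energy, 0.6 kcal/mol in free energy; the correction is -1.5 kcal/mol. -1.6 kcal/mol is the entropy term by itself: with the count of molecules unchanged, translation carries over and rotation nearly so; the rest of the correction, +0.1 kcal/mol, is zero-point energy and thermal enthalpy. Across all classes, over 14,077 computed steps in which one molecule becomes another (none larger than 26 non-hydrogen atoms), 0.0 kcal/mol is the median correction, and from -1.7 kcal/mol to +2.8 kcal/mol lie four in five; for a step whose class is not counted, that gives: the electronic reaction energy as it stands, margin 2.8 kcal/mol. Among 290 counted steps of this class the median correction is -2.8 kcal/mol; -3.5 kcal/mol to -2.0 kcal/mol holds four in five; the step told here stands over that range. The class's rule gives a further step's reaction energy in free energy as its electronic reaction energy less 2.8 kcal/mol, give or take 0.8 kcal/mol, as far as that range reaches from the median; the two margins come from how far the corrections scatter; the error of the level itself is in neither. On this step the coarser rule adds nothing: 2.1 kcal/mol against 0.6 kcal/mol computed, 1.5 kcal/mol apart, inside the coarser rule's margin of 2.8 kcal/mol. With the class's median instead, 2.1 kcal/mol less 2.8 kcal/mol makes -0.7 kcal/mol, 1.3 kcal/mol away from the computed 0.6 kcal/mol, outside the class's margin of 0.8 kcal/mol; of the two the class's rule lands nearer.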